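`[H]/[N:8]=[N+:4](/C)[CH-:3]C.[CH4:5]`

A methyl group and a hydrogen sit on C3, a methyl group sits on N4 and one hydrogen sits on N8 in the nitrogen-containing reactant of `[H]/[N:8]=[N+:4](/C)[CH-:3]C.[CH4:5]>>C[CH:3]([N:4](C)[NH2:8])[CH3:5]`, and C5 of the other reactant bears three hydrogens besides H5. In this step a carbon-carbon bond forms, a hydrogen-nitrogen bond forms, a carbon-hydrogen bond breaks and a nitrogen-nitrogen double bond becomes a single bond; the steps of its class, steps that start from two molecules, taken from a public data set and computed anew, all share this pattern of bonds between the same elements. The class takes in which changing bonds share an atom and leaves out all else in a structure; in size the members go up to 9 non-hydrogen atoms. The nitrogen-containing reactant, `[H]/[N:8]=[N+:4](/C)[CH-:3]C`, is built on the open chain C3, N4, N8: C3 is joined to N4 by a single bond and N4 to N8 by a double bond. N4 carries the formal positive charge and C3 the formal negative charge. The other reactant is methane, `[CH4:5]`, and it reacts through C5-H5. That bond breaks, and its two atoms end up at opposite ends of the chain: C3-C5 forms at one end and N8-H5 forms at the other. N4-N8 drops to a single bond. At the saddle point the reacting atoms C3, N4, N8, H5 and C5 form a ring of five atoms. In the product, `C[CH:3]([CH3:5])[N:4](C)[NH2:8]`, C3 bears two methyl groups, a hydrogen and N4, N8 bears two hydrogens, and the formal charges are gone. The geometries come from B3LYP-D3(BJ)/def2-SVP; the barriers, electronic energies in the gas phase, count from the separated molecules. This step's barrier is 44.2 kcal/mol at B3LYP/def2-SVP and 39.6 kcal/mol at B3LYP-D3(BJ)/def2-SVP: it moves by -4.6 kcal/mol. Its class, 44 steps computed alike, has a median of -5.6 kcal/mol for that change, with eight of ten from -6.8 kcal/mol to -4.4 kcal/mol: this step lies inside that span. The barrier at B3LYP-D3(BJ)/def2-SVP of a next step computed alike is estimated by its barrier at B3LYP/def2-SVP with the class's median added, give or take 1.2 kcal/mol: of the steps counted, eight of ten or more bear that out. Left as it stands, this step's 44.2 kcal/mol at B3LYP/def2-SVP lies 4.6 kcal/mol from its barrier at B3LYP-D3(BJ)/def2-SVP; adding the median gives 38.6 kcal/mol and leaves 1.0 kcal/mol: within the allowance. This step is itself among the 44 steps counted.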